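The forecaster could see the two drawn molecules, the product, the bonds that change, and the exo label of the path; it could see no energy, no length and no bond order. The whole reaction is `CO[C:6]([CH:7]=[CH2:5])=[CH2:4].O=C1NC(=O)[CH:1]=[CH:9]1>>CO[C:6]1=[CH:7][CH2:5][C@@H:9]2C(=O)NC(=O)[C@@H:1]2[CH2:4]1`. In what follows partner A is `[CH2:5]=[CH:7][C:6](=[CH2:4])OC`, which bears C4, C5, C6 and C7, and partner B is `O=C1[CH:9]=[CH:1]C(=O)N1`, which bears C1 and C9. Read off the drawing, partner A is a chain of four carbon atoms, C4, C6, C7 and C5, with a methoxy group on the inner atom C6. Partner B is a five-membered imide ring whose carbon-carbon double bond joins C1 and C9, each of them next to a carbonyl group. In the product C5-C9 and C4-C1 are new bonds, so a six-membered carbocycle closes, fused to the imide ring. C4-C6, C5-C7 and C1-C9 drop to single bonds, while C7-C6 rises to a double bond, and this double bond still bears the methoxy group.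

The forecaster reasoned that the methoxy group would push up the highest occupied orbital of the four-carbon chain and polarise it. It reasoned that C4, the end attached to the oxygen-bearing C6, would carry the larger coefficient and be the more nucleophilic terminus. The forecaster thought the two carbon atoms of the imide double bond would be equivalent electrophilic sites, so that any unevenness should come from the chain alone and should stay limited. From this it expected C4-C1 to be the shorter of the two partial bonds at the saddle point and C5-C9 the longer. The forecaster argued that the large electronic mismatch between the two molecules should bring the barrier below that of an unactivated pair. It also judged that an exothermic ring closure of this kind should have its transition state well before the product, with the partial bonds still long.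

Now the calculation, beginning with the geometry. At the saddle point the reacting atoms form a ring of six, and the path runs in one stage. The optimised structure has C5-C9 at 2.32 Å at the transition state. The forecast of 2.45 Å for C5-C9 was 0.13 Å too long, which counts as a hit. The other new bond appears as C4-C1 at 2.20 Å. On this second distance, the forecast of 2.15 Å for C4-C1 was 0.05 Å too short, which counts as a hit. Both bonds then close to the same value, with C5-C9 at 1.54 Å at the product end of the path and C4-C1 at 1.54 Å.

The energy comes next, and it needs a convention: what follows is electronic energy at ωB97M-V/def2-TZVP on geometries from B3LYP-D3(BJ)/def2-SVP in the gas phase wherever nothing else is named, with each barrier counted from the separated molecules. This step's numbers are for its exo transition state, which lies above the endo one. The height depends on the functional and basis set chosen for the energy, for with the saddle point and the minima on both sides kept as optimised at B3LYP-D3(BJ)/def2-SVP, the barrier in electronic energy above the separated molecules in the gas phase comes to 9.3 kcal/mol at B3LYP-D3(BJ)/def2-SVP, 13.6 kcal/mol at M06-2X/6-311+G(d,p), 13.6 kcal/mol at ωB97X-D/def2-SVP, 16.7 kcal/mol at ωB97X-D/def2-TZVP and 16.2 kcal/mol at ωB97M-V/def2-TZVP. Regarding the value at the reference level, the blind forecast of 13.5 kcal/mol for the barrier in electronic energy above the separated molecules at ωB97M-V/def2-TZVP//B3LYP-D3(BJ)/def2-SVP in the gas phase was 2.7 kcal/mol too low.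

There remains the question of how far the bonding has come at the saddle point. For that, by bond order is meant the Wiberg bond order in the IAO basis, by charge the IAO charge, at B3LYP-D3(BJ)/def2-SVP. In the computed wavefunction C5-C9 has covered 31% of the way to its product bond order at the transition state, and C4-C1 has covered 39% of the way to its product bond order. On average the two forming bonds stand at 35% of their change in bond order. As to the position of the saddle point along the path, the blind forecast that the transition state would be early holds: the saddle point is early.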